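Student: In `c12S(=O)(=O)c3n(C)ccc3C(N(C[CH:6]=[CH2:4])c1[c:9]ccc2)=O>>c1cc2C(=O)N3C[CH:6][CH2:4][c:9]4c3c(S(=O)(c2n1C)=O)ccc4`, where does the radical centre attack, and what does that cost?

Tutor: Begin with the neighbours of the reacting atoms. C9 is the benzene ring carbon that carries the unpaired electron, and the ring carbon next to it bears the amide nitrogen. That nitrogen also carries the allyl group: a methylene joined to C6, with C6 double-bonded to the terminal C4. C4 bears two hydrogens and C6 bears one. The sulfonyl group stands on the next ring carbon along, and it links the benzene ring to the methylated pyrrole ring.

What happens here is an attack of an aryl radical on an allyl group that closes a six-membered ring.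

Now read off the bonds. C4-C9 forms, and the drawing shows no bond that breaks. C4-C6 drops to a single bond, and the product carries its unpaired electron on C6. The atoms C9, its nitrogen-bearing neighbour, the nitrogen, the methylene, C6 and C4 make up the new ring.

How long are these two bonds at the transition state? The saddle point shows C4-C9 at 2.32 Å in the transition structure, beside C4-C6 measuring 1.34 Å at the saddle. For comparison, the reactant has a C4-C6 separation of 1.32 Å at the path's start. The product has C4-C9 of length 1.51 Å at the product end, beside a C4-C6 separation of 1.49 Å at the end of the path.

How high is the barrier, and where does the step finish? For the energies, the scale is gas-phase free energy (1 atm, 298 K, Grimme's treatment of low modes), from the minimum on the reactant side. The neural network potential OrbMol v2 supplied geometries and energies. The calculation returns a barrier of 4.9 kcal/mol. On the product side, the step comes with a -38.3 kcal/mol reaction energy, from start to end of the path. The barrier belongs to a single initial conformer. The potential aims to copy ωB97M-V/def2-TZVPD.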